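The forecaster pictured this step, on first seeing the structures, as a shift of the carboxamide carbon from a vinyl carbon to the nitrogen next to it. The drawn structures say as much. In the reactant `C=[C:8](/[N:5]=C/N)[C:2](N)=O` the carbon C2 carries an amino group and an oxygen and is bonded to C8, which in turn carries a terminal methylene group and the nitrogen N5. In the product `C=[C-:8]/[N+:5](C=[NH2+])=[C:2](\N)[O-]` the same carbon C2 is bonded to N5. C2-C8 breaks and C2-N5 forms, and the three reacting atoms make up a ring of three at the transition state. As drawn, the product bears a formal negative charge on C8 and on the oxygen, and a formal positive charge on N5 and on the terminal nitrogen of the neighbouring group.

The forecaster reasoned that the electron pair of the old carbon-carbon bond would stay on C8 as a vinyl carbanion. It reasoned that N5 would give its lone pair to the new bond and become positively charged. In the forecaster's view, the oxygen could take up negative charge only once the migration was complete, and the two nitrogens of the formamidine part could share the positive charge. The forecaster judged that neither effect would be enough to keep a charge-separated product with a bare vinyl anion from lying very high above the reactant. From this the forecaster inferred that the transition state should look like the product. The new carbon-nitrogen bond was expected to be close to a normal single bond, only a little stretched. The old carbon-carbon bond was expected to be stretched beyond ordinary bonding range while still within the bridged arrangement. For the barrier, the forecaster argued that it would have to exceed the reaction energy and would also include the cost of the bridged geometry and of the lost conjugation between the amide and the vinyl group. The forecaster assumed that the migrating amide carbon would receive no donor stabilisation at the bridging position.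

The geometry of the saddle point comes first. The optimised structure has a single imaginary frequency of 366i cm-1, and of the stretching of the two forming and breaking bonds in the imaginary mode, C2-C8 makes up 86%. For the forming bond, the saddle point shows a C2-N5 distance of 1.53 Å at the transition state, to be set beside a C2-N5 distance of 1.46 Å at the product end of the path. The blind forecast of 1.60 Å for C2-N5 at the transition state is 0.07 Å longer than the calculated value and counts as a hit. The breaking bond starts from a C2-C8 distance of 1.52 Å at the reactant end of the path, and the located saddle point has a C2-C8 distance of 1.83 Å at the transition state. On this second distance, the forecast of 2.05 Å for C2-C8 is 0.22 Å longer than the calculated value.

How far has each bond come in terms of bonding? A convention is needed here: by bond order is meant the Wiberg bond order in the IAO basis, by charge the IAO charge, at B3LYP-D3(BJ)/def2-SVP. In these terms the calculation finds a bond order of 0.72 for C2-N5 at the transition state and a bond order of 0.49 for C2-C8. Expressed as progress, C2-N5 has covered 76% of the way to its product bond order, whereas C2-C8 has covered 49% of the way to its product bond order. On average the two forming and breaking bonds stand at 62% of their change in bond order, with a synchronicity of 0.78 at the transition state. As to the position of the saddle point along the path, the blind forecast that the transition state would be late holds: the saddle point is late.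

The charges on the three ring atoms can be followed in the same scheme. C8 goes from a charge of 0.07 e on C8 at the reactant end of the path to a charge of -0.13 e on C8 at the transition state. N5 goes from a charge of -0.36 e on N5 at the reactant end of the path to a charge of -0.13 e on N5 at the transition state. For the migrating carbon the analysis yields a charge of 0.41 e on C2 at the reactant end of the path and a charge of 0.48 e on C2 at the transition state.

The energies remain, and they too need a convention: unless something else is named, an energy here is an electronic energy at ωB97M-V/def2-TZVP on geometries from B3LYP-D3(BJ)/def2-SVP in the gas phase, and a barrier is counted from the minimum at the reactant end of the path. The product end of the path is reached with a 45.0 kcal/mol reaction energy in electronic energy between the minima at the two ends of the path at ωB97M-V/def2-TZVP//B3LYP-D3(BJ)/def2-SVP in the gas phase. Two further functionals were applied to the same structures; one yields a barrier in electronic energy above the minimum at the reactant end of the path at B3LYP-D3(BJ)/def2-SVP in the gas phase that comes to 77.9 kcal/mol. The other returns a barrier in electronic energy above the minimum at the reactant end of the path at M06-2X/def2-TZVP//B3LYP-D3(BJ)/def2-SVP in the gas phase that comes to 77.3 kcal/mol. The reference treatment leads to a barrier in electronic energy above the minimum at the reactant end of the path at ωB97M-V/def2-TZVP//B3LYP-D3(BJ)/def2-SVP in the gas phase that comes to 78.5 kcal/mol. Regarding that height, the blind forecast of 58.0 kcal/mol for the barrier in electronic energy above the minimum at the reactant end of the path at ωB97M-V/def2-TZVP//B3LYP-D3(BJ)/def2-SVP in the gas phase lies 20.5 kcal/mol under the calculated value.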